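At the reactant end of the path stands an intact six-membered ring, `COC(=O)O[C:7]1=[C:1](OC)[CH2:5][C:3](=O)[O:9][CH2:8]1`. Going round it, C7 is bonded to C1, C1 to C5, C5 to C3, C3 to O9, O9 to C8, and C8 back to C7. The double bond of the ring lies between C7 and C1. C7 carries a methyl carbonate group through its oxygen, and C1 carries a methoxy group. C5 and C8 are the two methylene carbons of the ring, and C3 is a carbonyl carbon joined to the ring oxygen O9.

The step as drawn is `COC(=O)O[C:7]1=[C:1](OC)[CH2:5][C:3](=O)[O:9][CH2:8]1>>COC(=O)O[C:7]([C:1](OC)=[CH2:5])=[CH2:8].O=[C:3]=[O:9]`. As drawn, from left to right, this step is a retro-hetero-Diels-Alder loss of carbon dioxide from a 3,6-dihydro-2-pyranone to a diene.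

Reading the two sides against each other, two bonds of the ring break, C5-C3 and C8-O9. The six ring atoms thereby divide into two parts. C3 departs with O9 and its own carbonyl oxygen as carbon dioxide, `O=[C:3]=[O:9]`. C5, C1, C7 and C8 stay joined as a chain of four carbons, the diene `[CH2:5]=[C:1](OC)[C:7](=[CH2:8])OC(=O)OC`, with the methoxy group still on C1 and the methyl carbonate group still on C7. In that chain, C5-C1 rises to a double bond and C7-C8 rises to a double bond, while C1-C7 drops to a single bond. O9-C3 rises to a double bond in the carbon dioxide. C5 and C8 end up as the two methylene ends of the diene.

For all that comes, the bond orders are of Wiberg's kind, in the IAO basis. The drawings settle which bonds change, and they leave the course of the change open. Where along the path does the transition state lie? How high is it? Do C5-C3 and C8-O9 change together, or one after the other?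

What follows is electronic energy at B3LYP-D3(BJ)/def2-SVP in the gas phase wherever nothing else is named, with each barrier counted from the minimum at the reactant end of the path. The lengths of the two ring bonds that break are the quantities to follow, with their bond orders beside them. At 4% of the stretch of the path in which the bonds change the electronic energy at B3LYP-D3(BJ)/def2-SVP in the gas phase is 12.0 kcal/mol above the minimum at the reactant end of the path, with C5-C3 at 1.53 Å (bond order 0.93), C8-O9 at 1.57 Å (0.84).

The next thing to look at is the saddle point itself, and its place along the stretch. In the calculation, the transition state lies at 48% of the stretch of the path in which the bonds change, and judged by how far the bond changes have come, the transition state is central. The calculation finds a barrier in electronic energy above the minimum at the reactant end of the path at B3LYP-D3(BJ)/def2-SVP in the gas phase that comes to 31.1 kcal/mol. Beside it stands a barrier in electronic energy above the minimum at the reactant end of the path at ωB97M-V/def2-TZVP//B3LYP-D3(BJ)/def2-SVP in the gas phase that comes to 35.9 kcal/mol.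

Which of the two breaking bonds has gone further at this saddle point? At the transition state, C5-C3 is less advanced than C8-O9. And what of the whole course of the change, from one side of the saddle point to the other? Along the path the bonds change in one stage. Along the path C5-C3 lags behind C8-O9. In terms of position, C8-O9 is half changed at 35% of the stretch of the path in which the bonds change, and C5-C3 is half changed at 65% of that stretch.

Past the saddle point, the same two ring bonds call for one more look, with the chain of four carbons on one side and the carbon dioxide unit on the other. At 96% of the stretch of the path in which the bonds change the electronic energy at B3LYP-D3(BJ)/def2-SVP in the gas phase is 10.5 kcal/mol above the minimum at the reactant end of the path, with C5-C3 at 2.31 Å (bond order 0.11), C8-O9 at 2.57 Å (0.02). The point at 96% of that stretch is not the path's end: its energy stands 18.5 kcal/mol above the minimum at the product end of the path. The step carries a reaction energy of -8.0 kcal/mol in electronic energy between the minima at the two ends of the path at B3LYP-D3(BJ)/def2-SVP in the gas phase.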